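I start with what the forecaster could see. It had the two drawn structures, the list of bonds that change, and the method. It had no energy, no length and no bond order from the calculation.

Let me read the same structures. The reactant is `C=[C:4]=[CH:7][C:1](=[O:8])[NH:3]C`. C1 bears O8 and N3, and N3 bears a methyl group. C7 links C1 to C4, the middle carbon of the allene. The product is `C=[C:4]([CH:7]=[C:1]=[O:8])[NH:3]C`. Now N3 stands on C4, and C1 keeps only C7 and O8. So N3-C4 forms. N3-C1 breaks. C7-C4 drops to a single bond. C1-C7 rises to a double bond. The atoms N3, C1, C7 and C4 close the loop, so the reacting atoms form a ring of four atoms at the transition state. The methylamino group moves from one end of the C1, C7, C4 chain to the other.

Now the forecast. The forecaster reasoned that the middle carbon of the allene would bend readily and so let the lone pair on nitrogen reach it. It thought that the lone pair would also ease the four-centre geometry. Even so, the forecaster expected a costly climb, since a four-membered ring, the loss of the amide's conjugation and the making of a ketene would all have to be paid for. The forecaster judged that the product would lie above the reactant. From that it inferred that the transition state should look like the product. The breaking bond should then be stretched beyond a normal single bond, and the forming bond should already be close to a stretched single bond. Its word for the transition state was late.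

I go to the calculation, geometry before energy. I take the forming bond. The optimised saddle point shows an N3-C4 distance of 1.96 Å at the transition state, and its goal is an N3-C4 distance of 1.41 Å at the product end of the path. The blind forecast of 1.75 Å for N3-C4 at the transition state was 0.21 Å too short.

Next the breaking bond. It starts from an N3-C1 distance of 1.36 Å at the reactant end of the path. At the saddle point I find an N3-C1 distance of 1.51 Å at the transition state. On this second length, the forecast of 1.95 Å for N3-C1 was 0.44 Å too long.

What moves in the imaginary mode? The structure has a single imaginary frequency of 535i cm-1. Within that mode, N3-C4 makes up 94% of the stretching of the two forming and breaking bonds in the imaginary mode.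

Now I want bond orders, and I need a convention for them: by bond order is meant the Wiberg bond order in the IAO basis, by charge the IAO charge, at B3LYP-D3(BJ)/def2-SVP. The two bonds to nitrogen come as an N3-C4 bond order of 0.47 at the transition state and an N3-C1 bond order of 0.87. The carbon frame carries a C7-C4 bond order of 1.49 and a C1-C7 bond order of 1.20. The carbonyl stands with a C1-O8 bond order of 1.75.

How far along is each bond? N3-C4 has covered 41% of the way to its product bond order. N3-C1 has covered 28% of the way to its product bond order. On average the two forming and breaking bonds stand at 35% of their change in bond order. That brings me to where the saddle point lies on the path: the blind forecast that the transition state would be late does not hold: this is an early transition state.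

A look at the charges, each beside its starting value. Nitrogen goes from N3 with a charge of -0.32 e at the reactant end of the path to N3 with a charge of -0.27 e at the transition state. The carbon that receives it goes from C4 with a charge of 0.04 e at the reactant end of the path to C4 with a charge of 0.16 e at the transition state.

Only the energies remain. The convention comes in here: barriers are counted from the minimum at the reactant end of the path; unless something else is named they are given in electronic energy, in the gas phase, at ωB97M-V/def2-TZVP//B3LYP-D3(BJ)/def2-SVP. Between the two ends, the computed path has a reaction energy in electronic energy between the minima at the two ends of the path at ωB97M-V/def2-TZVP//B3LYP-D3(BJ)/def2-SVP in the gas phase that comes to 7.3 kcal/mol. For the climb itself, the calculation gives a 41.8 kcal/mol barrier in electronic energy above the minimum at the reactant end of the path at ωB97M-V/def2-TZVP//B3LYP-D3(BJ)/def2-SVP in the gas phase. The blind forecast of 38.0 kcal/mol for the barrier in electronic energy above the minimum at the reactant end of the path at ωB97M-V/def2-TZVP//B3LYP-D3(BJ)/def2-SVP in the gas phase was 3.8 kcal/mol too low.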